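`FC(F)(F)[C@H:9]([CH2:3][CH:2]=[CH2:7])[C:8](c1ccccc1)=[CH2:4]`

The bond to be made is C7-C4 and the bond to be broken is C3-C9. The reactant is `FC(F)(F)[C@H:9]([CH2:3][CH:2]=[CH2:7])[C:8](c1ccccc1)=[CH2:4]`. Read atom by atom, C9 is a stereocentre bearing a hydrogen and the trifluoromethyl group, and it is joined to C3 and to C8. C3 is a methylene carbon bonded to C2, and C2 carries a terminal double bond to C7. C8 bears the phenyl ring and carries a second terminal double bond, to C4. C7 and C4 are the methylene ends of these two double bonds, and they stand at opposite ends of a chain of six carbons: C7, C2, C3, C9, C8, C4. The bond that has to break, C3-C9, is the middle bond of this chain. Joining the two ends and cutting the middle bond moves both double bonds. C7-C2 drops to a single bond, C8-C4 drops to a single bond, C2-C3 rises to a double bond, and C9-C8 rises to a double bond. The product is `FC(F)(F)/[CH:9]=[C:8](\c1ccccc1)[CH2:4][CH2:7][CH:2]=[CH2:3]`. In it C9 is an alkene carbon bearing a hydrogen and the trifluoromethyl group, C8 bears the phenyl ring, and a two-carbon link, C4 and C7, runs from C8 to C2, which closes the chain with a terminal double bond to C3.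

The step drawn here, read from left to right, is a Cope rearrangement.

The six carbons of the chain are the reacting atoms: at the transition state they form a ring of six atoms, in a chair shape. What remains open is the course of the change. Distances and bond orders trace that course; the bond orders are of Wiberg's kind, in the IAO basis and the charges are IAO charges. Energies are given in electronic energy at B3LYP-D3(BJ)/def2-SVP in the gas phase, unless something else is named, and a barrier is counted from the minimum at the reactant end of the path. Where on the path does the transition state lie? How high is it? Do C7-C4 and C3-C9 change together or one after the other? Does the path pass through a single stage or through several?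

Along the path, the things to watch are the distance between C7 and C4 and the distance between C3 and C9, each with its bond order. In the calculation, at 51% of the stretch of the path in which the bonds change the electronic energy at B3LYP-D3(BJ)/def2-SVP in the gas phase is 32.2 kcal/mol above the minimum at the reactant end of the path, with C7-C4 at 2.10 Å (bond order 0.45), C3-C9 at 2.06 Å (0.50). The next thing to locate is the saddle point itself. The transition state lies at 52% of the stretch of the path in which the bonds change. The climb to the saddle point amounts to a barrier of 32.3 kcal/mol in electronic energy above the minimum at the reactant end of the path at B3LYP-D3(BJ)/def2-SVP in the gas phase. The same saddle point carries a barrier of 39.2 kcal/mol in electronic energy above the minimum at the reactant end of the path at ωB97M-V/def2-TZVP//B3LYP-D3(BJ)/def2-SVP in the gas phase. How do the two bonds stand in that structure? At the transition state, C3-C9 and C7-C4 are about equally far along. Judged by how far the bond changes have come, the transition state is central. And the profile as a whole? The path has a single stage.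

The next place to look lies on the product side of the saddle point, again at the atom pairs C7, C4 and C3, C9. At 96% of the stretch of the path in which the bonds change the electronic energy at B3LYP-D3(BJ)/def2-SVP in the gas phase is 12.9 kcal/mol above the minimum at the reactant end of the path, with C7-C4 at 1.60 Å (bond order 0.93), C3-C9 at 2.49 Å (0.08). The point at 96% of that stretch is not the path's end: its energy stands 10.3 kcal/mol above the minimum at the product end of the path. The step has a reaction energy in electronic energy between the minima at the two ends of the path at B3LYP-D3(BJ)/def2-SVP in the gas phase that comes to 2.6 kcal/mol.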